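Which bonds change in the step `COC(=O)O[CH2:9][C:4](=O)[N:6]=[N+:1]=[N-:8]>>COC(=O)O[CH2:9][N:6]=[C:4]=O.[N:1]#[N:8]`, and what does the calculation give for it?

The reactant is an acyl azide: the carbonyl carbon C4 carries its oxygen, the azide chain through N6 and the methylene carbon C9, and C9 bears the oxygen of a methyl carbonate group. In the azide chain, N6 is bonded to C4 and N1, N1 holds the formal positive charge, and the terminal N8 holds the formal negative charge. As drawn, from left to right, this step is a Curtius rearrangement.

The product side holds two molecules. One is the isocyanate `COC(=O)O[CH2:9][N:6]=[C:4]=O`, and the other is dinitrogen, `[N:1]#[N:8]`, made of N1 and N8 alone. The new bond is C9-N6. C9-C4 breaks, and N6-N1 breaks. C9 passes from C4 to N6, where it carries the carbonate oxygen on one side and N6 on the other. C4-N6, drawn single in the reactant, rises to a double bond, and C4 is now bonded only to N6 and its oxygen, by a double bond to each. N1-N8 is drawn double in the reactant and triple in dinitrogen. Neither product carries a formal charge on any atom.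

The energies are electronic, in the gas phase; a reaction energy is the difference between the separate, relaxed molecules of the two sides; both levels are run on one set of geometries, from B3LYP-D3(BJ)/def2-SVP. The reaction energy of this step is -46.6 kcal/mol at B3LYP-D3(BJ)/def2-SVP, -51.7 kcal/mol at B3LYP-D3(BJ)/def2-TZVP; the shift is -5.1 kcal/mol. Within the class, over 224 counted steps, the median shift is -4.8 kcal/mol and eight of ten fall between -5.4 kcal/mol and -4.5 kcal/mol; this step, one of those counted, lies inside that span. On a further step of the class, the reaction energy at B3LYP-D3(BJ)/def2-TZVP is estimated as the one at B3LYP-D3(BJ)/def2-SVP less 4.8 kcal/mol, allowing 0.6 kcal/mol, that span's farthest reach from its median; such a margin covers the move from one level to the other and says nothing of the error left at the second. This step by the rule: -46.6 kcal/mol less 4.8 kcal/mol comes to -51.4 kcal/mol; at B3LYP-D3(BJ)/def2-TZVP the calculation gives -51.7 kcal/mol, 0.3 kcal/mol away, inside the margin.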